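`CC(C)(c1ccccc1F)[C:6]#[CH:2].C[B:3](Cl)[Cl:7]`

The alkyne in this case has two different ends. C6 carries a quaternary carbon, which bears two methyl groups and a benzene ring with a fluorine on the ring carbon next to the point of attachment. C2, the other alkyne carbon, carries only a hydrogen. The boron partner has a methyl group and two chlorines on B3, and one of those chlorines is Cl7. The step as drawn is `CC(C)(c1ccccc1F)[C:6]#[CH:2].C[B:3](Cl)[Cl:7]>>CC(C)(c1ccccc1F)/[C:6](=[CH:2]/[Cl:7])[B:3](C)Cl`. Two bonds form and one breaks: C6-B3 and C2-Cl7 are the new bonds, and B3-Cl7 is lost. The carbon-carbon triple bond of the alkyne is drawn as a double bond in the product. That product keeps the methyl group and the remaining chlorine on boron, and the hydrogen stays on the carbon that has taken up the chlorine.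

The step drawn here, read from left to right, is a haloboration of an alkyne, boron and the halogen adding to one side over four centres.

The saddle point of this step and the minima on both sides were optimised at B3LYP-D3(BJ)/def2-SVP. Each of the other levels taken up here is a single point on those geometries. How high does the barrier stand at the level of the optimisation? What does the reaction energy come to there? And how far do these numbers differ from one level to the next? The discussion concerns this saddle point alone, and it ranks none of the levels.

The setting, unless another is named: electronic energy, B3LYP-D3(BJ)/def2-SVP, the gas phase, with a barrier measured from the separated molecules. For the saddle point, the calculation gives a 15.2 kcal/mol barrier above the separated molecules, in electronic energy at B3LYP-D3(BJ)/def2-SVP in the gas phase. For the step as a whole, the same optimised structures have a reaction energy that comes to -17.4 kcal/mol between the separate, relaxed molecules of the two sides, in electronic energy at B3LYP-D3(BJ)/def2-SVP in the gas phase.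

Two of the other levels carry the functional name of the geometry's own level, in whole or in part, so they come next. What does B3LYP/6-31G(d) give for this step? This single point yields a 25.4 kcal/mol barrier above the separated molecules, in electronic energy at B3LYP/6-31G(d)//B3LYP-D3(BJ)/def2-SVP in the gas phase. Beside that barrier stands a reaction energy that comes to -7.4 kcal/mol between the separate, relaxed molecules of the two sides, in electronic energy at B3LYP/6-31G(d)//B3LYP-D3(BJ)/def2-SVP in the gas phase. Set against B3LYP-D3(BJ)/def2-SVP, B3LYP/6-31G(d)//B3LYP-D3(BJ)/def2-SVP raises the barrier, counted from the separated molecules, by 10.2 kcal/mol; both barriers are in electronic energy in the gas phase.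

Next comes B3LYP-D3(BJ)/def2-TZVP, which keeps the functional of the geometry's own level and carries another basis set. Its single point comes to a 19.8 kcal/mol barrier above the separated molecules, in electronic energy at B3LYP-D3(BJ)/def2-TZVP//B3LYP-D3(BJ)/def2-SVP in the gas phase. The two sides of the step are then separated by a reaction energy that comes to -13.2 kcal/mol between the separate, relaxed molecules of the two sides, in electronic energy at B3LYP-D3(BJ)/def2-TZVP//B3LYP-D3(BJ)/def2-SVP in the gas phase. Set against B3LYP-D3(BJ)/def2-SVP, B3LYP-D3(BJ)/def2-TZVP//B3LYP-D3(BJ)/def2-SVP raises the barrier, counted from the separated molecules, by 4.6 kcal/mol; both barriers are in electronic energy in the gas phase.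

The remaining level, ωB97X-D/def2-SVP, keeps the basis set of the geometry's own level and carries another functional. On the same structures the calculation arrives at a 17.1 kcal/mol barrier above the separated molecules, in electronic energy at ωB97X-D/def2-SVP//B3LYP-D3(BJ)/def2-SVP in the gas phase. For the step as a whole it has a reaction energy that comes to -17.6 kcal/mol between the separate, relaxed molecules of the two sides, in electronic energy at ωB97X-D/def2-SVP//B3LYP-D3(BJ)/def2-SVP in the gas phase. Set against B3LYP-D3(BJ)/def2-SVP, ωB97X-D/def2-SVP//B3LYP-D3(BJ)/def2-SVP raises the barrier, counted from the separated molecules, by 1.9 kcal/mol; both barriers are in electronic energy in the gas phase.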